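How do a shift of a hydrogen and a shift of an oxygen group look side by side, from the drawn structures to what the calculation finds for each?

`N[CH2:8][C-:5]=[NH2+:7]>>N/[CH:8]=[CH:5]\[NH2:7]` is the first reaction, and `C[C:4]1([O:2]N)[O:3][CH:6]1N>>C[C:4](=[O:3])[CH:6](N)[O:2]N` is the second reaction.

Take the first reaction whole. One molecule goes in, `N[CH2:8][C-:5]=[NH2+:7]`, a chain of four heavy atoms: nitrogen, carbon, carbon, nitrogen. At one end stands a plain amino group, which bears no label and keeps its bonds throughout. It sits on C8, a carbon with two hydrogens, one of them named H8. C8 is joined to C5, which is drawn with a negative formal charge and with no hydrogen of its own. C5 in turn is double-bonded to N7, a nitrogen with two hydrogens and a positive formal charge. Counted off the drawing, the molecule has six bonds to hydrogen: two on the unlabelled nitrogen, two on C8 and two on N7. Four bonds change. C8-H8 breaks and C5-H8 forms: the hydrogen moves from one carbon to its neighbour. N7-C5 drops to a single bond, and C5-C8 rises to a double bond. At the saddle point C5, C8 and H8 make up a ring of three, and the bond from C5 to N7 stands outside it. What comes out is `N/[CH:8]=[CH:5]\[NH2:7]`: both formal charges are gone, C5 now carries the former H8, N7 is an ordinary amino group, and a carbon-carbon double bond with an amino group at each end stands where the single bond was. The slashes of the drawing put the two amino groups on the same side of that double bond.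

All barriers here stand at ωB97M-V/def2-TZVP on geometries from B3LYP-D3(BJ)/def2-SVP in the gas phase; each barrier is counted from the minimum at the reactant end of the path. Zero-point and thermal terms come from a frequency calculation at B3LYP-D3(BJ)/def2-SVP, at 298.15 K. From electronic energy to free energy, the first reaction's barrier in kcal/mol reads 25.1 (electronic energy), 22.4 (zero-point energy added), 22.2 (enthalpy), 22.6 (free energy, harmonic, 1 atm), 22.6 (free energy, low modes after Grimme, 1 M).

Now the second reaction. Again one molecule goes in, `C[C:4]1([O:2]N)[O:3][CH:6]1N`. It holds a ring of three members, two carbons and one oxygen. The ring atoms are C4, O3 and C6. C4 bears a methyl group and, through O2, an aminooxy group: O2 is bonded to C4 on one side and to an unlabelled nitrogen with two hydrogens on the other. C6 bears one hydrogen and an amino group. Counted off the drawing, the molecule has eight bonds to hydrogen: three in the methyl group, two on the nitrogen next to O2, one on C6 and two in the amino group on C6. None of these eight is among the bonds that change. C6-O3 breaks, and the ring opens. C4-O2 breaks and C6-O2 forms: the aminooxy group moves from one ring carbon to the other. C4-O3 rises to a double bond. At the saddle point the four named atoms, C4, O2, C6 and O3, make up a ring of four. The product, `C[C:4](=[O:3])[CH:6](N)[O:2]N`, is an open chain: C4 has become the carbon of a ketone carbonyl group with the methyl group still on it, and C6 now carries three substituents besides its hydrogen, namely the carbonyl carbon, the amino group and the aminooxy group.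

From electronic energy to free energy, the second reaction's barrier in kcal/mol reads 26.0 (electronic energy), 24.7 (zero-point energy added), 24.4 (enthalpy), 25.2 (free energy, harmonic, 1 atm), 25.1 (free energy, low modes after Grimme, 1 M). From 1 atm to 1 M neither free-energy barrier moves: in each reaction one species becomes one saddle point. Apart from the standard state, the last step moves the first reaction's barrier by 0.0 and the second's by -0.1 kcal/mol: the low modes' treatment after Grimme.

Set the drawings next to each other. Both reactants carry amino groups. In both, something leaves one carbon and arrives at the neighbouring carbon, while a bond next to it turns from single to double. The differences are many. The first reactant is drawn with two formal charges and the second with none. The first reactant is an open chain; the second has a ring, which is gone at the end. What migrates in the first reaction is a single hydrogen atom; in the second reaction it is an oxygen with a nitrogen behind it. The new double bond joins two carbons in the first product, carbon and oxygen in the second. On the atoms that move, in the first reaction a hydrogen is among the atoms whose bonds form or break, in the second reaction none is; both start from one molecule and end as one.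

For the hydrogen shift and the aminooxy shift, the calculation finds that adding zero-point energy moves the first reaction's barrier by -2.7 and the second reaction's by -1.3 kcal/mol: the first reaction's step is the lower by 1.4 kcal/mol. Going by the bonds to hydrogen counted off the drawings, the first reaction has six modes above 2,500 cm-1 in the reactant and five at the saddle point; the second has eight and eight; in both the first count equals the number of bonds to hydrogen atoms. With the migrating hydrogen's old bond in view, of the two zero-point steps the modes above 2,500 cm-1 give -3.7 in the first reaction and -0.4 kcal/mol in the second, 3.3 kcal/mol apart, the lower in the first reaction; all other modes together give +1.0 in the first and -0.9 kcal/mol in the second. Computed side by side, as in 79 of 100 pairs of this kind, the reaction with a hydrogen among the atoms whose bonds form or break has the lower zero-point step. In the first reaction the bond to hydrogen that is being broken has lost its stiff stretch at the saddle point: that motion has become the way over the barrier; half a quantum of a stretch near 3,000 cm-1, some 4 kcal/mol, is no longer there to be paid. Placed among other shifts of a hydrogen between carbons, -2.7 kcal/mol is the first reaction's zero-point step; the 830 reactions from one molecule, where a hydrogen goes from carbon to carbon, have a median of -3.7, with the first tenth at -5.2 and the last at -2.7 kcal/mol: it lies just at the last. The ring-opening aminooxy shift has its own company: among the 2,894 reactions from one molecule with no hydrogen among the atoms whose bonds form or break, whose changing bonds close a ring of four, the zero-point step has a median of -1.9 and its first and last tenth at -3.3 and -0.8 kcal/mol: the second reaction's, -1.3 kcal/mol, lies between these two tenths. Finally, for the two rearrangements as a pair, the two barriers, within 1.0 kcal/mol of each other in electronic energy, lie 2.5 kcal/mol apart in free energy (low modes after Grimme, 1 M), the second reaction's the higher.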